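Two bonds have to change in `CN(C)C(=O)c1ccc[c:4]([N+:9]#[C-:6])c1>>CN(C)C(=O)c1ccc[c:4]([C:6]#[N:9])c1`: C4-C6 forms and C4-N9 breaks. As a synthetic chemist I read the drawing in plain terms: the starting material is an aryl isocyanide and the product is the matching nitrile, an isomer built from the very same atoms in a new order. Nothing comes in from outside and nothing leaves, so the whole job is done inside one molecule. On the left, the ring carbon C4 holds N9, N9 carries the formal plus charge, and C6 at the open end of the group carries the formal minus charge. On the right, C4 holds C6, N9 is the end atom, and neither carries a formal charge. The triple bond between those two atoms is drawn on both sides, so the step swaps which end of the pair is tied to the ring. C6 stands two bonds from C4 in the reactant and one bond from it in the product. The rest of the molecule is drawn unchanged: a six-membered carbon ring bearing a dimethylamide group. One ring carbon lies between the carbon that bears this group and C4. No hydrogen changes place, and the amide carbonyl and its two methyl groups stay as they are. The question for this step is how high the barrier to that swap stands.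

Each number in a solvent rests on single points at the gas-phase geometries, in electronic energy at B3LYP-D3(BJ)/def2-SVP, and is set against the gas phase; the barrier is counted from the minimum at the reactant end of the path; up to 0.5 kcal/mol counts as about the same. The calculation finds a barrier of 42.1 kcal/mol in the gas phase. The dimethylamide group stays bound to its ring carbon on both sides of the step. With the conductor-like model, acetonitrile raises the barrier by 0.4 kcal/mol; toluene raises it by 0.2 kcal/mol: both count as about the same as in the gas phase. With SMD, acetonitrile lowers the barrier by 0.4 kcal/mol; toluene lowers it by 0.3 kcal/mol: both count as about the same as in the gas phase. Between the conductor-like model and SMD the barrier differs most for acetonitrile: by 0.8 kcal/mol, SMD's being the lower. The isocyano group of the reactant and the cyano group of the product hold the same two atoms. The charges are IAO charges. The labelled atoms are C4, the ring carbon that carries the reacting group, N9, the nitrogen bound to it in the reactant, and C6, the end carbon of the isocyano group; in the same step C4-C6 forms and C4-N9 breaks. Signs aside, the labelled atoms bear about as much charge at the transition state as at the reactant end of the path. Of every 100 steps computed alike whose labelled atoms bear about as much charge, signs aside, at the transition state, acetonitrile in the conductor-like model lowers the barrier in 51, leaves it about the same in 33 and raises it in 16: this step is one of the 33 with about the same barrier; in SMD acetonitrile leaves this step's barrier about the same.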